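Notes on one cycloaddition step, forecast against calculation. The forecaster could see the structures, the bonds that change, the level, the medium and what was being asked. It could see no computed number: no energy, no length, no orbital level, no charge.

The step, with labels on the reacting atoms, goes `Clc1ccccc1-[c:2]1[n:11][n:10][cH:7][n:6][n:8]1.FC(F)(F)C(F)(F)[CH:4]=[CH2:3]>>FC(F)(F)C(F)(F)[C@H:4]1[C@:2]2(c3ccccc3Cl)[N:11]=[N:10][C@@H:7]([N:6]=[N:8]2)[CH2:3]1`.

As drawn, from left to right, this step is a Diels-Alder reaction of an azine with an alkene or allene.

Partner A is `Clc1ccccc1-[c:2]1[n:11][n:10][cH:7][n:6][n:8]1`, which bears C2, N6, C7, N8, N10 and N11, and partner B is `[CH2:3]=[CH:4]C(F)(F)C(F)(F)F`, which bears C3 and C4.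

Partner A has a six-membered ring of four nitrogens and two carbons. C2 carries the chlorophenyl group and C7 carries a hydrogen. Going round the ring from C2, the atoms run N11, N10, C7, N6, N8. Each ring carbon is therefore separated from the other by a pair of nitrogens on either side. In partner B, C3 is the methylene end of the alkene, and C4 carries a hydrogen and the perfluoroethyl group. Two bonds form, C2-C4 and C7-C3. The product is a bicycle with C2 and C7 as bridgeheads, spanned by the two nitrogen pairs and by the new two-carbon link. In the drawing, N11-N10 and N8-N6 each rise to a double bond, and C4-C3 drops to a single bond.

From the structures, the forecaster expected the ring to act as an electron-poor four-atom component, with the alkene's occupied orbital feeding the ring's empty one. It reasoned that the perfluoroethyl group would lower that occupied orbital and weaken the match. The forecaster thought the chlorophenyl group would help a little by lowering the ring's empty orbital. Loss of translational and rotational freedom should add to the cost, and the forecaster concluded that this would be a sluggish pairing. The forecaster argued that the two new bonds would differ. C2-C4 would bring the two substituents into contact, and the forecaster assumed that this contact would also be disfavoured electronically. The forecaster reasoned that the alkene's occupied orbital should be polarised toward C3 and that the ring's empty orbital should have its larger lobe at C7. It expected C7-C3 to be the short contact at the transition state and C2-C4 the long one. The forecaster judged that a strong release of energy would come only with nitrogen loss outside this step. It therefore expected a central transition state.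

Now the calculation. What follows is free energy (harmonic, 1 atm) at ωB97X-D/def2-SVP on geometries from B3LYP-D3(BJ)/def2-SVP in the gas phase, with each barrier counted from the separated molecules, wherever nothing else is named. Begin with the cost of reshaping both partners for the saddle point. The 19.0 kcal/mol of electronic energy to distort partner A, the 11.1 kcal/mol of electronic energy to distort partner B and the electronic interaction energy of -21.9 kcal/mol between them add up to the barrier of 8.2 kcal/mol in electronic energy above the separated molecules at B3LYP-D3(BJ)/def2-SVP in the gas phase. Now the free energy. One set of structures, the saddle point and the minima on both sides as optimised at B3LYP-D3(BJ)/def2-SVP, gives a barrier in free energy (harmonic, 1 atm) above the separated molecules in the gas phase of 24.7 kcal/mol at B3LYP-D3(BJ)/def2-SVP, 26.2 kcal/mol at M06-2X/6-31G(d), 31.7 kcal/mol at M06-2X/def2-TZVP, 21.4 kcal/mol at PBE0-D3(BJ)/def2-SVP and 28.1 kcal/mol at ωB97X-D/def2-SVP. The blind forecast of 30.0 kcal/mol for the barrier in free energy (harmonic, 1 atm) above the separated molecules at ωB97X-D/def2-SVP//B3LYP-D3(BJ)/def2-SVP in the gas phase lies 1.9 kcal/mol over the calculated value and counts as a hit.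

For the step as a whole, the calculation has a reaction energy that comes to -7.8 kcal/mol in free energy (harmonic, 1 atm) between the separate, relaxed molecules of the two sides at ωB97X-D/def2-SVP//B3LYP-D3(BJ)/def2-SVP in the gas phase.

On to the saddle point itself, which has a single imaginary frequency of 489i cm-1. The path has a single stage. At the substituted end, the optimised structure has a C2-C4 distance of 2.27 Å at the transition state. The forecast of 2.45 Å for C2-C4 is 0.18 Å longer than the calculated value. The methylene end of the alkene meets the ring carbon that bears hydrogen, with a C7-C3 distance of 2.03 Å. The forecast of 2.15 Å for C7-C3 is 0.12 Å longer than the calculated value and counts as a hit. In the product these contacts have become a C2-C4 distance of 1.58 Å at the product end of the path and a C7-C3 distance of 1.55 Å. Back in the reaction coordinate, of the stretching of the two forming bonds in the imaginary mode, C2-C4 makes up 30%.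

Next, electronic structure at the saddle point. Charges are IAO charges and bond orders are Wiberg bond orders in the IAO basis, at B3LYP-D3(BJ)/def2-SVP. The new contacts carry C2-C4 with a bond order of 0.32 at the transition state and C7-C3 with a bond order of 0.43. The alkene link has C4-C3 with a bond order of 1.47. The nitrogen pairs have N8-N6 with a bond order of 1.61 and N11-N10 with a bond order of 1.63. Between the partners, partner A has taken up 0.06 e of charge at the transition state, and partner B has given up 0.06 e of charge at the transition state. Progress along the forming bonds comes next: C2-C4 has covered 35% of the way to its product bond order at the transition state, and C7-C3 has covered 45% of the way to its product bond order. The two forming bonds have made 40% of their change in bond order on average. The blind forecast that the transition state would be central does not hold: this is an early transition state.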